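`C[SiH:3](C)[CH2:4][C:1](c1c(F)c(F)c(F)c(F)c1F)=[O:5]>>C[SiH:3](C)[O:5][C:1](c1c(F)c(F)c(F)c(F)c1F)=[CH2:4]`

`C[Si](C)(C)[C:1]([CH2:4][SiH:3](C)C)=[O:5]>>C[Si](C)(C)[C:1](=[CH2:4])[O:5][SiH:3](C)C`

The pair shown is made of two reactions of a single class: from left to right as drawn, a 1,3-shift of a silyl group from carbon to oxygen each time.

The pentafluorophenyl member and the trimethylsilyl member have the same reacting core: a dimethylsilyl group, with Si3 carrying one hydrogen and two methyl groups, and the three atoms C4, C1 and O5. On the left-hand side of each reaction stands a carbonyl compound: Si3 is bonded to the methylene carbon C4, C4 is bonded to the carbonyl carbon C1, and C1 is double-bonded to O5. On the right-hand side of each stands an alkene with a terminal methylene: Si3 is now bonded to O5, O5 is singly bonded to C1, and C1 is double-bonded to C4.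

In both members, the right-hand side has a new bond, Si3-O5, and the Si3-C4 bond is gone. C4-C1 rises to a double bond, and C1-O5 drops to a single bond.

The one group changed is the group on C1. In the pentafluorophenyl member it is a six-membered carbon ring with five fluorine atoms, bonded to C1 through its sixth ring carbon. In the trimethylsilyl member it is a silicon atom with three methyl groups, bonded directly to C1. On both sides of both reactions, this group sits on C1, an atom whose bonds change, and two bonds from Si3: through C4 on the left-hand side and through O5 on the right-hand side.

Two reaction energies within 1.0 kcal/mol of each other are too close to call; otherwise the more negative one is named as the lower; the same structures, those optimised in the gas phase, are used in both media; one definition serves both members: right-hand side less left-hand side, taken between the reactant and the product, each at its lowest located minimum; the four reaction energies are electronic energies, computed at B3LYP-D3(BJ)/def2-SVP.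

The pentafluorophenyl member has a reaction energy of -8.5 kcal/mol in the gas phase, the trimethylsilyl member one of -11.3 kcal/mol, so that the trimethylsilyl member lies 2.8 kcal/mol lower.

The reaction energies in a conductor-like polarizable continuum model of acetonitrile are -6.5 kcal/mol (the pentafluorophenyl member) and -9.1 kcal/mol (the trimethylsilyl member); the trimethylsilyl member's reaction energy is the lower of the two, by 2.6 kcal/mol.

On paper, the trimethylsilyl member's reaction forwards and the pentafluorophenyl member's backwards add up to an exchange, whose energy is the trimethylsilyl member's reaction energy less the pentafluorophenyl member's.

As the medium changes, the pentafluorophenyl member's reaction energy shifts by +2.0 kcal/mol, the trimethylsilyl member's by +2.2 kcal/mol; that takes the difference from -2.8 kcal/mol to -2.6 kcal/mol: a change of 0.2 kcal/mol.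

The count for this class covers 196 pairs built from 185 reactions: a reaction energy shifts by 1.9 kcal/mol in the median, a difference by 0.4 kcal/mol (sizes only); eight in ten differences change by 0.7 kcal/mol at most; ranking is possible in the gas phase for 145 pairs: in the conductor-like model of acetonitrile the ranking comes out the same in 135, opposite in none, too close to call in 10; this pair was itself counted.

If the pair is a new one of this class, no correction is applied: the difference in the gas phase is taken over in the conductor-like model of acetonitrile, and eight times out of ten that misses by 0.7 kcal/mol or less; of the 145 ranked pairs the ranking survives in 135; for a single reaction energy the median shift is 1.9 kcal/mol, two times the difference's 0.4 kcal/mol or more; agreement between the two settings is counted; the accuracy of the continuum model is a separate matter.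

Held against that rule, this pair's difference changes by 0.2 kcal/mol, within the rule's 0.7 kcal/mol; the trimethylsilyl member stays the lower member, in the gas phase and in the conductor-like model of acetonitrile.

How often such an estimate holds was counted on some computed cases of the class; for further cases it may hold less often.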